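In `COC(=O)[C:3]#[N+:4][N-:7]C` the ester group sits on C3 and a methyl group on N7, with N4 between them. In `COC[C:5](C)=[CH2:9]` C9 is a bare methylene end, while C5 bears a methyl group and a methoxymethyl group. The product as drawn is `COC[C@@:5]1(C)[N:7](C)[N:4]=[C:3](C(=O)OC)[CH2:9]1`. Two bonds form, C3-C9 and N7-C5, and the ring closed by them holds five atoms. C9-C5 drops to a single bond, and C3-N4 drops from a triple to a double bond. As drawn, from left to right, this step is a 1,3-dipolar cycloaddition of a nitrile imine to an alkene.

From the structures alone, how high should the barrier be? The forecaster reasoned that the dipole would distort cheaply toward the cycloaddition geometry. It reasoned that the ester group would lower the dipole's accepting orbital and sharpen its interaction with the alkene. The forecaster judged that the groups on C5 would add some cost and that the alkene was not activated. It expected a barrier somewhat above that of the simplest cases. The forecaster reasoned that two pi bonds would give way to two sigma bonds and that the dipole's cumulated bonding would be relieved. It expected that change to make the step strongly downhill.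

Unless something else is named, an energy here is an electronic energy at ωB97M-V/def2-TZVP on geometries from B3LYP-D3(BJ)/def2-SVP in the gas phase and a barrier is counted from the separated molecules. The calculation arrives at a 7.2 kcal/mol barrier in electronic energy above the separated molecules at ωB97M-V/def2-TZVP//B3LYP-D3(BJ)/def2-SVP in the gas phase. On the height of the climb, the blind forecast of 12.0 kcal/mol for the barrier in electronic energy above the separated molecules at ωB97M-V/def2-TZVP//B3LYP-D3(BJ)/def2-SVP in the gas phase turned out 4.8 kcal/mol too high.

Zero-point energy brings a 7.9 kcal/mol barrier in electronic energy with zero-point energy above the separated molecules at ωB97M-V/def2-TZVP//B3LYP-D3(BJ)/def2-SVP in the gas phase. At B3LYP-D3(BJ)/def2-SVP in the gas phase, electronic energy with zero-point energy in place of electronic energy moves the barrier, counted from the separated molecules, by 0.7 kcal/mol: the two values count as about the same. Enthalpy stands at a 7.6 kcal/mol barrier in enthalpy above the separated molecules at ωB97M-V/def2-TZVP//B3LYP-D3(BJ)/def2-SVP in the gas phase. At B3LYP-D3(BJ)/def2-SVP in the gas phase, enthalpy in place of electronic energy moves the barrier, counted from the separated molecules, by 0.4 kcal/mol: the two values count as about the same. The next kind of energy gives a 20.6 kcal/mol barrier in free energy (harmonic, 1 atm) above the separated molecules at ωB97M-V/def2-TZVP//B3LYP-D3(BJ)/def2-SVP in the gas phase. At B3LYP-D3(BJ)/def2-SVP in the gas phase, free energy (harmonic, 1 atm) in place of electronic energy raises the barrier, counted from the separated molecules, by 13.4 kcal/mol. The other standard state gives an 18.7 kcal/mol barrier in free energy (harmonic, 1 M) above the separated molecules at ωB97M-V/def2-TZVP//B3LYP-D3(BJ)/def2-SVP in the gas phase.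

The treatment of low modes after Grimme gives each vibration an entropy between that of a harmonic oscillator and that of a free rotor, closer to the rotor the softer the vibration, while zero-point energy and enthalpy stay harmonic. This treatment yields a 21.4 kcal/mol barrier in free energy (low modes after Grimme, 1 atm) above the separated molecules at ωB97M-V/def2-TZVP//B3LYP-D3(BJ)/def2-SVP in the gas phase. With the other standard state, the figure is a 19.5 kcal/mol barrier in free energy (low modes after Grimme, 1 M) above the separated molecules at ωB97M-V/def2-TZVP//B3LYP-D3(BJ)/def2-SVP in the gas phase.

The count can also start where the two partners already lie together. From there the calculation shows an 11.5 kcal/mol barrier in electronic energy above the complex of the two partners at ωB97M-V/def2-TZVP//B3LYP-D3(BJ)/def2-SVP in the gas phase. The same starting point yields a 13.9 kcal/mol barrier in free energy (harmonic, 1 atm) above the complex of the two partners at ωB97M-V/def2-TZVP//B3LYP-D3(BJ)/def2-SVP in the gas phase. Counted from the complex of the two partners the barrier in electronic energy at B3LYP-D3(BJ)/def2-SVP in the gas phase is 6.7 kcal/mol higher than counted from the separated molecules. The depth of the complex is no sharp number here: in a double-zeta basis close partners borrow each other's basis functions, and that lowers both the complex and the transition state by a few kcal/mol against the separated molecules.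

Where does the step lead? The path ends with a -65.7 kcal/mol reaction energy in electronic energy between the minima at the two ends of the path at ωB97M-V/def2-TZVP//B3LYP-D3(BJ)/def2-SVP in the gas phase. The path also has a -59.7 kcal/mol reaction energy in electronic energy between the minima at the two ends of the path at B3LYP-D3(BJ)/def2-SVP in the gas phase. The reaction carries a -73.4 kcal/mol reaction energy in electronic energy between the separate, relaxed molecules of the two sides at ωB97M-V/def2-TZVP//B3LYP-D3(BJ)/def2-SVP in the gas phase. The blind forecast of -55.0 kcal/mol for the reaction energy in electronic energy between the separate, relaxed molecules of the two sides at ωB97M-V/def2-TZVP//B3LYP-D3(BJ)/def2-SVP in the gas phase turned out 18.4 kcal/mol too high.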